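Which bonds have to be made and broken in `COC(=O)C[C:9](=[O:2])[CH:8]=[C:5]=[O:10].[CH2:1]=[O:3]>>COC(=O)C[C:9]1=[CH:8][C:5](=[O:10])[O:3][CH2:1][O:2]1`, and how high is the barrier of this step? The step drawn here, read from left to right, is a [4+2] cycloaddition of an alpha-oxoketene with a carbonyl compound to a 1,3-dioxin-4-one.

Two bonds have to be made: O2-C1 and C5-O3 are the new bonds. Every bond drawn in the reactants is still present in the product, and no atom leaves. As drawn, O2-C9 drops to a single bond, C8-C5 drops to a single bond and C1-O3 drops to a single bond. C9-C8 rises to a double bond.

The ketene `COC(=O)C[C:9](=[O:2])[CH:8]=[C:5]=[O:10]` supplies O2, C9, C8 and C5, a chain drawn with a double bond from O2 to C9, a single bond from C9 to C8 and a double bond from C8 to C5. C5 is the ketene carbon and also carries O10 by a double bond, drawn that way on both sides of the arrow. C8 bears one hydrogen. C9 bears the side chain, a methylene group joined to a methyl ester group, and this side chain is the same in reactant and product. Formaldehyde `[CH2:1]=[O:3]` supplies C1 and O3, joined by a double bond; C1 bears two hydrogens, and O3 bears nothing further. O2 of the ketene bonds to the carbon of formaldehyde, and the oxygen of formaldehyde bonds to the ketene carbon.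

The product holds a new six-membered ring, running O2, C1, O3, C5, C8, C9 and back to O2. In it C1 is a methylene carbon between two oxygens, and C5 is the carbonyl carbon of a cyclic ester, bearing O3.

The geometries come from B3LYP-D3(BJ)/def2-SVP; the barriers, electronic energies in the gas phase, count from the complex of the two partners. The two molecules first bind to a complex that lies 5.0 kcal/mol below them at M06-2X/def2-TZVP; from the separated molecules the saddle point stands at 4.7 kcal/mol: the barriers here count from the complex, where the climb starts. The barrier of this step: 9.7 kcal/mol at M06-2X/def2-TZVP; 8.3 kcal/mol at ωB97M-V/def2-TZVP; the move, -1.4 kcal/mol. For that change the class's median is -1.1 kcal/mol over 248 steps computed alike; eight of ten lie between -1.5 kcal/mol and -0.7 kcal/mol; this step lies inside that span. The barrier at M06-2X/def2-TZVP with the class's median added came within 0.4 kcal/mol of the barrier at ωB97M-V/def2-TZVP in eight of ten or more of these steps: allow for as much on a next step of the class. For this step too the sum came within the allowance: 8.6 kcal/mol, 0.3 kcal/mol from its barrier at ωB97M-V/def2-TZVP; taken as it is, the barrier at M06-2X/def2-TZVP misses that at ωB97M-V/def2-TZVP by 1.4 kcal/mol; this step is one of the 248 steps counted.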